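`n1cc([C@@H:4]([CH:1]2[CH2:3][CH2:2][N:7](C(=O)CC[C@@]3(CCC(N3)=O)Cc3c4c(ccc3)cccc4)[CH2:5][CH2:6]2)O)ccc1`

A: This molecule holds a lactam ring, a naphthalene, a piperidine and a pyridine. The lactam carbon next to its nitrogen carries a methylene bonded to the naphthalene, and also a chain ending in a carbonyl group bonded to the piperidine nitrogen N7. C1 of the piperidine bears the carbinol carbon C4, which holds the hydroxyl and the pyridine.

B: `n1cc([C@@H:4]([CH:1]2[CH2:3][CH2:2][N:7](C(=O)CC[C@@]3(CCC(N3)=O)Cc3c4c(ccc3)cccc4)[CH2:5][CH2:6]2)O)ccc1`

A: The moving part, C5-C6-C1-C3-C2-N7, walks around the piperidine itself. The step is a piperidine ring passing out of its chair.

B: Which chair starts the path?

A: The chair is the one in which C4 on C1 is axial. The path starts from this chair, which need not be the lower one.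

B: And where does the path end?

A: The two minima are a chair and a boat-like form. A neural network potential named OrbMol v2 yielded both geometries and energies.

B: The forecaster, given only the drawing and the motion, began at N7 and judged that the acylated nitrogen was almost planar and conjugated with its carbonyl. That flattened end of the ring, the forecaster reasoned, removed some torsional strain and let the ring twist more easily than a plain cyclohexane. The forecaster then saw the branched carbinol carbon C4 pressing against axial hydrogens, which made this chair a poor start. Much of that strain was expected to ease as C1 flattened and the substituent moved to a pseudo-equatorial site, with part of the relief already felt in the transition region. The forecaster still placed the end uphill, judging that eclipsing in the twist form outweighed the lost axial contacts. The lactam, the naphthyl group and the side chain were treated as spectators, and a hydrogen bond across the ring seemed unlikely, as the amide oxygen pointed away from C4.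

A: The scale is gas-phase electronic energy, from the starting minimum, if nothing else is said.

B: The path crosses a saddle point 6.8 kcal/mol above the start in electronic energy.

A: The path started from one starting conformer.

B: For the barrier in electronic energy the forecast came to 8.5 kcal/mol, 1.7 kcal/mol too high.

A: The second minimum sits 4.4 kcal/mol above the first in electronic energy. That leaves 2.4 kcal/mol in electronic energy for the reverse step.

B: The guess of 3.5 kcal/mol for end minus start in electronic energy came out 0.9 kcal/mol too low.

A: The potential was fitted to ωB97M-V in def2-TZVPD.

B: The crossing carries 7.1 kcal/mol as the free energy of activation at 298 K (low modes treated after Grimme). In free energy at 298 K the end lies at 4.1 kcal/mol against the start.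

A: How does the ring's shape follow the path?

B: The ring's puckering amplitude moves from 0.56 Å through 0.61 Å at the transition state to 0.74 Å. The angle sum at N7 goes from about 355° in the chair to 359° at the transition state and to about 360° in the boat-like form.

A: Other ways out of this chair, and the other chair, were not computed.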